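`C/[N:6]=[N+:5](\C)[N-:8]C(=O)C(F)F.C[C:4]#[CH:9]`

The question: what happens to the barrier and to the transition state of this ring closure when the methyl group on C4 of the alkyne is exchanged for a chloro group?

The ring in which the bonds change has five atoms: N6, N5, N8, C9 and C4. The methyl member is drawn as `C/[N:6]=[N+:5](\C)[N-:8]C(=O)C(F)F.C[C:4]#[CH:9]>>C[N:6]1[N:5](C)[N:8](C(=O)C(F)F)[CH:9]=[C:4]1C` and the chloro member as `C/[N:6]=[N+:5](\C)[N-:8]C(=O)C(F)F.Cl[C:4]#[CH:9]>>C[N:6]1[N:5](C)[N:8](C(=O)C(F)F)[CH:9]=[C:4]1Cl`. The chain N6, N5, N8 of `C/[N:6]=[N+:5](\C)[N-:8]C(=O)C(F)F` is the same in both members, and each end of it takes one carbon of the alkyne. Two bonds form, N6-C4 and N8-C9. N6-N5 drops to a single bond, and the triple bond C4-C9 becomes a double bond. The one group that differs sits on C4, itself an atom that gains a bond, and C9 beside it carries a hydrogen in both members.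

Three questions follow. How high is the barrier in each member? How do the bonds at C4 and C9 stand at the transition state? Where does the step end?

What follows is electronic energy at ωB97M-V/def2-TZVP on geometries from B3LYP-D3(BJ)/def2-SVP in the gas phase wherever nothing else is named, with each barrier counted from the separated molecules. In the calculation, from the methyl member to the chloro member the barrier in electronic energy above the separated molecules at ωB97M-V/def2-TZVP//B3LYP-D3(BJ)/def2-SVP in the gas phase goes down by 1.8 kcal/mol, from 13.9 kcal/mol to 12.1 kcal/mol.

The transition state of each member comes next, and with it the progress of the bonds; here the bond orders are of Wiberg's kind, in the IAO basis, at B3LYP-D3(BJ)/def2-SVP. The bond to inspect now is N6-C4, which ends on the changed atom, and with it come the overall progress and the evenness of the two new bonds. The two members are about the same in the N6-C4 distance, the mean share of their change in bond order that the two forming bonds have made and the synchronicity, all at the transition state.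

The other new bond, N8-C9, closes on C9, one atom away from the changed group. Between the members, N8-C9 at the transition state of the chloro member, 2.18 Å, is longer than that bond at the transition state of the methyl member, 2.12 Å.

How do the two new bonds stand within each member? In the methyl member, N8-C9 at the transition state of the methyl member, 2.12 Å, is shorter than N6-C4, 2.17 Å, and at the transition state of the methyl member, N8-C9 and N6-C4 are about equally far along. In the chloro member, N6-C4 at the transition state of the chloro member, 2.17 Å, and N8-C9, 2.18 Å, are about the same, and at the transition state of the chloro member, N8-C9 and N6-C4 are about equally far along.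

Where on the path do the two saddle points stand? The transition state is early in both members.

Where does the step end? Both members close to the ring as drawn, `C[C:4]1=[CH:9][N:8](C(=O)C(F)F)[N:5](C)[N:6]1C` for methyl and `C[N:6]1[C:4](Cl)=[CH:9][N:8](C(=O)C(F)F)[N:5]1C` for chloro, with C4 and C9 joined by a double bond. For the two sides of each reaction, the reaction energy in electronic energy between the separate, relaxed molecules of the two sides at ωB97M-V/def2-TZVP//B3LYP-D3(BJ)/def2-SVP in the gas phase for the chloro member, -66.4 kcal/mol, is lower than that for the methyl member, -59.0 kcal/mol.

Beside the opening pair of barriers stands a further pair: the barrier in electronic energy above the separated molecules at B3LYP-D3(BJ)/def2-SVP in the gas phase for the methyl member, 7.6 kcal/mol, is higher than that for the chloro member, 5.6 kcal/mol.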